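`CC(=O)c1cccc(-[c:5]2[n:4][s:2][c:9](=O)[o:3]2)c1>>CC(=O)c1cccc([C:5]#[N+:4][S-:2])c1.O=[C:9]=[O:3]`

`CC(C)Cc1cccc(-[c:5]2[n:4][s:2][c:9](=O)[o:3]2)c1>>CC(C)Cc1cccc([C:5]#[N+:4][S-:2])c1.O=[C:9]=[O:3]`

Read from left to right, both reactions drawn here are of one class: each is a loss of carbon dioxide from a 1,3,4-oxathiazol-2-one to a nitrile sulfide.

The single change between the two structures lies at one position of the benzene ring: the acetyl member carries an acetyl group there, and the isobutyl member an isobutyl group. Each reactant is a benzene ring with two substituents in a meta relationship, this group and a five-membered heterocycle. The heterocycle is joined to the benzene ring through C5, and its atoms run in the order C5, N4, S2, C9, O3, with O3 bonded back to C5. C9 also bears a carbonyl oxygen outside the ring. In the acetyl group, a carbonyl carbon bearing a methyl group is bonded to the benzene ring. In the isobutyl group, a methylene carbon is bonded to the benzene ring and leads to a carbon bearing two methyl groups. In both members, C5-O3 and S2-C9 break and no new bond forms between separate atoms. C5-N4 rises to a triple bond, and C9-O3 rises to a double bond. The changed group is on neither a reacting atom nor an atom next to one: it stands further off, on the benzene carbon meta to the carbon that bears C5. The products are carbon dioxide, made up of C9, O3 and the carbonyl oxygen, and a nitrile sulfide with the chain C5, N4, S2, drawn with a formal positive charge on N4 and a formal negative charge on S2. The acetyl or isobutyl group stays in its position on the benzene ring.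

The zero of both barriers is the reactant at its lowest located minimum; no lower barrier is named where the two lie within 1.0 kcal/mol; one set of geometries, from B3LYP-D3(BJ)/def2-SVP, serves both levels; the numbers compared are electronic energies in the gas phase.

At B3LYP-D3(BJ)/def2-SVP one finds a barrier of 34.7 kcal/mol for the acetyl member and of 33.5 kcal/mol for the isobutyl member, a gap of 1.2 kcal/mol with the isobutyl member as the lower.

At ωB97M-V/def2-TZVP the calculation gives 42.3 kcal/mol for the acetyl member and 41.0 kcal/mol for the isobutyl member, a gap of 1.3 kcal/mol with the isobutyl member as the lower.

The barriers move by +7.6 kcal/mol for the acetyl member and by +7.5 kcal/mol for the isobutyl member between B3LYP-D3(BJ)/def2-SVP and ωB97M-V/def2-TZVP; the isobutyl member's barrier less the acetyl member's makes a gap of -1.2 kcal/mol before the change and of -1.3 kcal/mol after, a move of 0.1 kcal/mol.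

Among 189 counted pairs that 157 reactions of the class form, the same change of level moves a barrier by 7.5 kcal/mol in the median and a pair's gap by 0.4 kcal/mol, sizes without sign; eight of ten gaps move by 1.0 kcal/mol or less; taken over the 73 pairs whose gap is called at B3LYP-D3(BJ)/def2-SVP: the same order at ωB97M-V/def2-TZVP in 71, the other order in none, too close to call in 2; the class's count takes in this pair too.

With a further pair of the class in view, the estimate of the gap at ωB97M-V/def2-TZVP is the gap at B3LYP-D3(BJ)/def2-SVP, to within 1.0 kcal/mol in eight cases of ten; a single barrier is another matter: its median move, 7.5 kcal/mol, is at least twice the gap's, 0.4 kcal/mol; these numbers are on the change of level alone, not on how true either level is.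

With 0.1 kcal/mol, the move of this pair's gap lies within the allowance of 1.0 kcal/mol; the order of the two holds, with the isobutyl member the lower at B3LYP-D3(BJ)/def2-SVP as at ωB97M-V/def2-TZVP.

How often such an estimate holds was counted on some computed cases of the class; for further cases it may hold less often.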